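I start with what is drawn. One partner is the nitrone `C=C/[CH:1]=[N+:6](/C)[O-:3]`. The other is the alkyne `CCOC[C:8]#[CH:7]`. I read the nitrone atom by atom. C1 carries a vinyl group and a hydrogen. C1 is double-bonded to N6. N6 carries a methyl group and bears a plus sign as drawn. O3 sits on N6 and bears a minus sign. So the two reacting ends of this partner are C1 and O3. Now the alkyne. C7 carries a hydrogen. C8 carries the ethoxymethyl group. A triple bond joins C7 and C8.

Two ends meet two ends, and I see two ways to pair them. I write down the first: `C=C/[CH:1]=[N+:6](/C)[O-:3].CCOC[C:8]#[CH:7]>>C=C[C@H:1]1[N:6](C)[O:3][C:8](COCC)=[CH:7]1`. Here C1-C7 forms and O3-C8 forms. The ethoxymethyl group ends up on the ring carbon bonded to oxygen, and this path goes by the name substituted carbon at oxygen. I write down the second: `C=C/[CH:1]=[N+:6](/C)[O-:3].CCOC[C:8]#[CH:7]>>C=C[C@H:1]1[N:6](C)[O:3][CH:7]=[C:8]1COCC`. Here C1-C8 forms and O3-C7 forms. The ethoxymethyl group ends up on the ring carbon bonded to C1, and this path goes by the name substituted carbon at carbon. In each path two bonds form. In each, C1-N6 drops to a single bond. In each, C7-C8 goes from triple to double. Each product is a five-membered ring with oxygen and nitrogen side by side. The vinyl group stays on C1 and the methyl group stays on N6.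

What could tell the two paths apart? Here I turn to the forecaster. The forecaster reasoned that the filled pi system of the nitrone would meet the empty pi system of the alkyne. The forecaster mistakenly thought that C1 would reach furthest in that interaction, though a nitrone's highest filled orbital has its larger coefficient on the oxygen. The forecaster reasoned that C7 would have the larger coefficient in the accepting orbital. The forecaster judged that C7 would be the least encumbered site. The forecaster argued that forming C1-C8 would push the ethoxymethyl group against the vinyl group. The forecaster thought that the small oxygen end would tolerate the substituent easily. The forecaster expected that the substituted carbon at oxygen path would have the lower barrier.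

What follows is electronic energy at ωB97M-V/def2-TZVP on geometries from B3LYP-D3(BJ)/def2-SVP in the gas phase, with each barrier counted from the separated molecules, wherever nothing else is named. On the two barriers, the blind forecast that the substituted carbon at oxygen path would have the lower barrier does not hold: the barrier in electronic energy above the separated molecules at ωB97M-V/def2-TZVP//B3LYP-D3(BJ)/def2-SVP in the gas phase on the substituted carbon at carbon path, 13.4 kcal/mol, and that on the substituted carbon at oxygen path, 12.7 kcal/mol, are about the same.

Now I walk each path to its saddle point. At each transition state the reacting atoms form a ring of five atoms. I take the substituted carbon at oxygen path first. Its saddle point has 2.17 Å for C1-C7 and 2.07 Å for O3-C8 at the transition state of the substituted carbon at oxygen path. I keep those two distances in mind and cross the fork. The other saddle point has 2.21 Å for C1-C8 and 2.01 Å for O3-C7 at the transition state of the substituted carbon at carbon path.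

How far apart are the barriers? The barrier in electronic energy above the separated molecules at ωB97M-V/def2-TZVP//B3LYP-D3(BJ)/def2-SVP in the gas phase of the substituted carbon at oxygen path and that of the substituted carbon at carbon path lie 0.7 kcal/mol apart, which counts as about the same. I take that gap as it stands. The substituted carbon at oxygen path and the substituted carbon at carbon path lie too close to name a winner.

Next I ask how far the bonds have changed at these saddle points. The bond orders are of Wiberg's kind, in the IAO basis, at B3LYP-D3(BJ)/def2-SVP. I look at the second path on its own, with O3-C7 and C1-C8 in view. O3-C7 and C1-C8 are about equally far along at the transition state of the substituted carbon at carbon path. As for the place on the path, the transition state is early in both paths. Now I set the two paths side by side. The two paths are about the same in the mean share of their change in bond order that the two forming bonds have made and the synchronicity, all at the transition state. What differs between them is the pairing I drew at the start: C7 goes to C1 in one and to O3 in the other, and the ethoxymethyl group stays with C8.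

I go on to the products. The reaction energy in electronic energy between the separate, relaxed molecules of the two sides at ωB97M-V/def2-TZVP//B3LYP-D3(BJ)/def2-SVP in the gas phase on the substituted carbon at carbon path, -46.4 kcal/mol, and that on the substituted carbon at oxygen path, -47.4 kcal/mol, are about the same. One last pair of barriers remains. The barrier in electronic energy above the separated molecules at B3LYP-D3(BJ)/def2-SVP in the gas phase on the substituted carbon at carbon path, 9.0 kcal/mol, and that on the substituted carbon at oxygen path, 9.0 kcal/mol, are about the same.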